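Bonds to track in `CS[C:8](=[S:7])[O:3][CH2:5][CH2:4]CC#N>>CS[C:8]([SH:7])=[O:3].N#CC[CH:4]=[CH2:5]`: H4-S7 to be made, H4-C4 and C5-O3 to be broken. The step drawn here, read from left to right, is a Chugaev elimination.

Reactant first, for my own later reference. It is a neutral, open-chain xanthate ester, and nothing in the drawing carries a formal charge. C8 is the xanthate carbon: it holds S7 by a double bond, O3 by a single bond and a methylthio group by a single bond. The methylthio group is a bystander: its sulfur stays on C8 and its methyl stays on that sulfur. O3 links C8 to C5, a methylene carbon. C5 is bonded to C4, also a methylene carbon, and H4 is one of the two hydrogens on C4. The other substituent on C4 is a cyanomethyl group, so three methylene carbons run from O3 to the cyano group. Neither the cyano group nor the unlabelled methylene next to it has a bond on the list of changes.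

At the saddle point the reacting atoms S7, H4, C4, C5, O3 and C8 form a ring of six atoms.

Now the changes. H4-C4 breaks and H4-S7 forms, which puts that hydrogen on the thione sulfur. C5-O3 breaks, and the molecule comes apart into two products. O3-C8 rises to a double bond and C8-S7 drops to a single bond: C8 is now a carbonyl carbon, with S7 as a thiol sulfur bearing the former H4 and the methylthio group still in place. C4-C5 rises to a double bond: the other product is allyl cyanide, a terminal alkene with C5 as its methylene end and C4 bearing one hydrogen and the cyanomethyl group.

The geometries come from B3LYP-D3(BJ)/def2-SVP; the barriers, electronic energies in the gas phase, count from the reactant at its lowest located minimum. Between B3LYP-D3(BJ)/def2-SVP and ωB97M-V/def2-TZVP this step's barrier moves by +5.1 kcal/mol: from 41.0 kcal/mol to 46.1 kcal/mol. For that change the class's median is +6.1 kcal/mol over 94 steps computed alike; eight of ten lie between +5.3 kcal/mol and +7.6 kcal/mol; this step lies under the lower end of that span. For a next step of this class computed alike: add the class's median to the barrier at B3LYP-D3(BJ)/def2-SVP and allow for 1.5 kcal/mol: in eight of ten or more of these steps the sum lay that near the barrier at ωB97M-V/def2-TZVP. This step's own sum, 47.1 kcal/mol, misses its barrier at ωB97M-V/def2-TZVP by 1.0 kcal/mol: within the allowance; that allowance is the span's longer side: a step can lie beyond the nearer end of the span and within the allowance; with nothing added the two barriers lie 5.1 kcal/mol apart; this step is one of the 94 steps counted.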